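Exam question: which bonds change in the step below, how high is its barrier, and what margin belongs on an estimate for a further step of the same class?

The reaction as drawn is `COC(=O)[c:6]1c(=O)o[cH:1][cH:4][cH:7]1.C[C:3](C)=[CH2:5]>>COC(=O)[C@@:6]12C(=O)O[C@@H:1]([CH:4]=[CH:7]1)[CH2:5][C:3]2(C)C`.

The step drawn here, read from left to right, is a Diels-Alder reaction of a 2-pyrone with an alkene.

In the pyrone, C6 carries the methyl ester group, is bonded to the lactone carbonyl carbon and bears no hydrogen. At the other end of the diene, C1 carries one hydrogen and is bonded to the ring oxygen. Between them stand C7 and C4, with one hydrogen each. The ring has five carbons and one oxygen, and its diene is drawn with the double bonds C6-C7 and C4-C1, joined by the single bond C7-C4. The alkene is isobutene: C3 carries two methyl groups and no hydrogen, and C5 is a methylene end, joined to C3 by the double bond C3-C5.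

Two bonds form: C6-C3 joins the ester-bearing carbon to the carbon with the two methyl groups, and C1-C5 joins the carbon beside the ring oxygen to the methylene end. C3-C5 drops to a single bond, and so do C6-C7 and C4-C1, while C7-C4 rises to a double bond. New in the product is a six-membered all-carbon ring, spanned from C6 to C1 by the lactone bridge. C6 and C3 now each bear four carbons, and C1 bears its hydrogen, the ring oxygen, C4 and C5.

In this class two molecules meet at the saddle point; its barriers here are measured from the separated molecules, at B3LYP-D3(BJ)/def2-SVP, gas phase, on that level's own geometries and harmonic frequencies. To the electronic barrier is added the change in zero-point energy, the energy that a molecule's vibrations keep even at absolute zero. This step's barrier is 12.8 kcal/mol in electronic energy and 14.2 kcal/mol with zero-point energy: a correction of +1.4 kcal/mol. 180 of this class's steps give a median correction of +1.5 kcal/mol; their middle four fifths span +1.3 kcal/mol to +1.7 kcal/mol; the step told here lies inside that range. Adding 1.5 kcal/mol to the electronic barrier of each of these steps gave the one with zero-point energy to within 0.2 kcal/mol in at least four cases in five: the margin to keep. On this step the rule predicts 14.3 kcal/mol, the calculation finds 14.2 kcal/mol, 0.1 kcal/mol away, inside the margin.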